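`COC(=O)C[N:1]=[N+:5]=[N-:8].C/[CH:6]=[CH:3]/[N+](=O)[O-]`

On the board we start from a ring of five atoms: N1, N5 and N8 of the azide chain, with C6 and C3 of the alkene. Here is the step as drawn: `COC(=O)C[N:1]=[N+:5]=[N-:8].C/[CH:6]=[CH:3]/[N+](=O)[O-]>>COC(=O)C[N:1]1[N:5]=[N:8][C@@H:6](C)[C@@H:3]1[N+](=O)[O-]`. The step drawn here, read from left to right, is a 1,3-dipolar cycloaddition of an azide to an alkene. Let us look at what hangs on this ring. N1 carries a methylene group joined to the methyl ester, C3 carries the nitro group, and C6 carries the methyl group. Two new bonds close the ring, N1-C3 and N8-C6. C3-C6 drops to a single bond, and N1-N5 drops to a single bond.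

How high is the saddle point between these structures? And when we say "the barrier", which number do we mean, and how far does it move as we change the kind of energy we quote? We need a convention before we write anything down: unless something else is named, barriers are counted from the separated molecules and given in electronic energy, in the gas phase, at ωB97M-V/def2-TZVP//B3LYP-D3(BJ)/def2-SVP. For this step the calculation finds a barrier of 18.1 kcal/mol at ωB97M-V/def2-TZVP//B3LYP-D3(BJ)/def2-SVP in the gas phase, in electronic energy, above the separated molecules.

Now we walk along the kinds of energy, one at a time. Our next entry on the board is a barrier of 19.4 kcal/mol at ωB97M-V/def2-TZVP//B3LYP-D3(BJ)/def2-SVP in the gas phase, in electronic energy with zero-point energy, above the separated molecules. Beneath it we write a barrier of 18.7 kcal/mol at ωB97M-V/def2-TZVP//B3LYP-D3(BJ)/def2-SVP in the gas phase, in enthalpy, above the separated molecules. Let us also note the same move at the geometry level: at B3LYP-D3(BJ)/def2-SVP in the gas phase, enthalpy in place of electronic energy moves the barrier, counted from the separated molecules, by 0.6 kcal/mol: the two values count as about the same.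

Free energy is the next stop. Here the calculation has a barrier of 32.1 kcal/mol at ωB97M-V/def2-TZVP//B3LYP-D3(BJ)/def2-SVP in the gas phase, in free energy (harmonic, 1 atm), above the separated molecules. We can put the shift beside it, too: at B3LYP-D3(BJ)/def2-SVP in the gas phase, free energy (harmonic, 1 atm) in place of electronic energy raises the barrier, counted from the separated molecules, by 14.0 kcal/mol. What happens when we change the treatment of the low modes? We then reach a barrier of 33.2 kcal/mol at ωB97M-V/def2-TZVP//B3LYP-D3(BJ)/def2-SVP in the gas phase, in free energy (low modes after Grimme, 1 atm), above the separated molecules.

One choice remains on our list. The standard state of a dissolved species is the reference concentration at which its free energy is quoted, with each molecule taken at that fixed amount per volume. With the harmonic modes, the computed value is a barrier of 30.2 kcal/mol at ωB97M-V/def2-TZVP//B3LYP-D3(BJ)/def2-SVP in the gas phase, in free energy (harmonic, 1 M), above the separated molecules. With the Grimme treatment, we write a barrier of 31.3 kcal/mol at ωB97M-V/def2-TZVP//B3LYP-D3(BJ)/def2-SVP in the gas phase, in free energy (low modes after Grimme, 1 M), above the separated molecules.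

Now we turn to where the step leads. The path has a reaction energy of -17.8 kcal/mol at B3LYP-D3(BJ)/def2-SVP in the gas phase, in electronic energy, between the minima at the two ends of the path. It also has a reaction energy of -24.3 kcal/mol at ωB97M-V/def2-TZVP//B3LYP-D3(BJ)/def2-SVP in the gas phase, in electronic energy, between the minima at the two ends of the path.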